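`N#[C:9][N:7](N)[C:2](O)=[CH2:8]`

The N7-C9 bond, which the opening step breaks, ties the cyano carbon C9 to the nitrogen N7 in the starting molecule `C=C(O)N(N)C#N`, written with labels as `N[N:7]([C:9]#[N:6])[C:2](O)=[CH2:8]`. N7 carries three substituents in this structure: an amino group, the cyano group made of C9 and N6, and the carbon C2. C2 in turn bears a hydroxyl group and is doubly bonded to the terminal methylene carbon C8. The atoms C9, N7, C2 and C8 stand in a row, each bonded to the next, and C8 and C9 are three bonds apart. What happens to this row when its two outer atoms are joined?

In the calculation, in step 1 C8-C9 forms and N7-C9 breaks. The cyano group stands on nitrogen in the reactant and on carbon in the product, and at the saddle point the reacting atoms form a ring of four atoms. How far is C9 from each of its two partners in that ring? The optimised saddle point has lengths of 1.49 Å for N7-C9 and 1.92 Å for C8-C9 at the saddle point of step 1. Bond orders give a second measure of these contacts: the bond orders are of Wiberg's kind, in the IAO basis and the charges are IAO charges, at B3LYP-D3(BJ)/def2-SVP on the data set's geometries. By this measure the saddle point shows an N7-C9 bond order of 0.85 at the saddle point of step 1 and a C8-C9 bond order of 0.50. Two further bonds of the ring change in their order alone. In the drawings C8-C2 drops to a single bond and C2-N7 rises to a double bond. What are their bond orders at the saddle point? The calculation finds a C8-C2 bond order of 1.16 and a C2-N7 bond order of 1.38.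

The product of this step is `N#CC/C(O)=N/N`, with labels `N/[N:7]=[C:2](\O)[CH2:8][C:9]#[N:6]`. Read off the drawing, C9 now sits on C8, which is a methylene group between the cyano group and C2. C8 carries two hydrogens in the reactant and in the product alike. N7 has kept its amino group and is doubly bonded to C2, and the hydroxyl group remains on C2. Neither side of the step contains a ring, and each side is a single molecule.

Which of several like atoms carries a label into the next step is our convention, no finding; otherwise an atom keeps its label throughout.

The second step concerns the cyano group alone. In `[N:6]#[C:9][CH2:8]/[C:2](O)=[N:7]/N` this group is held to C8 by its carbon C9, while N6 is the terminal atom, triply bonded to C9. Here in step 2 C8-N6 forms and C8-C9 breaks. The group is attached by one of its atoms in the reactant and by the other atom in the product. What does the saddle point show for the two contacts to C8? Its geometry has lengths of 1.85 Å for C8-N6 and 1.83 Å for C8-C9 at the saddle point of step 2. Beside these stand a C8-N6 bond order of 0.46 and a C8-C9 bond order of 0.52.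

The product of the second step is `[C-]#[N+]C/C(O)=N/N`, with labels `N/[N:7]=[C:2](\O)[CH2:8][N+:6]#[C-:9]`. In it C8 is bonded to N6, which carries a formal positive charge. C9 is the terminal atom, triply bonded to N6, and carries a formal negative charge. The rest of the molecule is drawn alike on both sides of this step: the hydroxyl group on C2, the double bond between C2 and N7, and the amino group on N7. All three structures of this chain of steps are isomers of one another.

From the first structure to the last, by the labels: C8-N6 is there at the end and was not at the start; N7-C9 was there at the start and is not at the end; C8-C9 forms and breaks again on the way.

How high do the two saddle points lie, and where does each product stand?

What is given here are electronic energies, without zero-point or thermal corrections, at B3LYP-D3/TZVP in the gas phase, and a barrier counts from the molecule before its step, optimised on its own. The RGD1 data set reports no path followed from any of these saddle points at a DFT level: it tied each to its reaction by a trained classifier; the energies, at B3LYP-D3/TZVP, are the set's; the bond orders and charges, at B3LYP-D3(BJ)/def2-SVP on its geometries, are ours. The data set lists step 1 in the opposite direction: there the side told here as the reactant is listed as the product, and the barrier told here is counted from the data set's own energies of the saddle point and of that side. We have joined these steps, which the data set holds as separate entries: one entry's product is the next entry's reactant, and its energies in the two entries agree within 0.05 kcal/mol. The numbers do not say that a molecule would take this road. The profile in kcal/mol, heights counted from the starting molecule: step 1, a barrier of 43.2 to a saddle point at 43.2, product at -22.3; step 2, a barrier of 61.7 to a saddle point at 39.4, product at -0.7.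

One group of statements concerns the barriers of the two steps. Judged by electronic energy, step 2 is the slowest step of this chain: its barrier, 61.7 kcal/mol, is the largest, and it is also the largest rise to any later saddle point. The highest point of this chain, the saddle point of step 1, does not belong to its slowest step: the largest barrier is step 2's.

The other group concerns the heights on the common scale of the chain. On the second step: step 2's barrier, 61.7 kcal/mol, is counted from the product of step 1, which lies 22.3 kcal/mol below the starting molecule: so the saddle point of step 2 lies 39.4 kcal/mol above the starting molecule. On the top of the profile: the highest point of this chain is the saddle point of step 1, 43.2 kcal/mol above the starting molecule. On the rise: the largest rise from a point of this chain to a later saddle point is 61.7 kcal/mol, from the product of step 1 to the saddle point of step 2. As for the closing structure, this chain ends about level with the starting molecule: the two differ by 0.7 kcal/mol.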